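Here is the problem as it is set. Take the rearrangement `[H]/[N:8]=[C:5](/C)[C:7](C)(O)[O:9]C>>C[O:9][C:5]1(C)[NH:8][C:7]1(C)O`, in which one molecule gives one molecule. How high is the barrier, and what is the reaction energy? The convention for the answer is this: unless something else is named, an energy here is an electronic energy at B3LYP-D3/TZVP in the gas phase, and a barrier is counted from the reactant as the data set optimised it on its own. The RGD1 data set gives the energies, at B3LYP-D3/TZVP; ours, on the set's geometries, are the bond orders and charges, at B3LYP-D3(BJ)/def2-SVP; the set assigned the saddle point to this reaction with a trained classifier, and it reports no path followed from it at a DFT level.

Let us begin with the drawings. What do you see in the reactant? C5 is the imine carbon, doubly bonded to N8 and carrying a methyl group. Its neighbour C7 carries a methyl group, a hydroxyl group and the methoxy group through O9. In the product the methoxy oxygen sits on C5, and N8 is bonded to both carbons, so C5, N8 and C7 make a three-membered ring.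

Which bonds must change, then? C7-O9 breaks. C5-O9 forms. C7-N8 forms. The double bond C5-N8 drops to a single bond. The four reacting atoms C5, N8, C7 and O9 make up a ring of four atoms at the transition state.

What would you say about that saddle point from the drawings alone? A forecaster who saw only the structures pictured O9 bridging the two carbons roughly evenly, as in a shift of a group from one atom to its neighbour. It reasoned that the two partial bonds to oxygen should have comparable lengths, and it expected the forming one to be slightly longer than the breaking one.

Now look at the geometry. The calculation places C5-O9 at 1.75 Å at the transition state and C7-O9 at 2.23 Å. On the forming bond to oxygen: the forecast of 2.02 Å for C5-O9 was 0.27 Å too long. On the breaking bond to oxygen: the forecast of 1.92 Å for C7-O9 was 0.31 Å too short. And the nitrogen? The calculation gives C7-N8 at 2.33 Å.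

How far has each bond come? You need a definition for that: charges are IAO charges and bond orders are Wiberg bond orders in the IAO basis, at B3LYP-D3(BJ)/def2-SVP on the data set's geometries. On the bond that breaks: C7-O9 has made 83% of its change in bond order at the transition state. On the two that form: C5-O9 has made 48% of its change in bond order, and C7-N8 has made 24% of its change in bond order. For the imine bond the calculation gives a bond order of 1.40 for C5-N8. Where does the charge sit? The calculation finds 0.36 e on C7 and -0.53 e on O9.

Now the height. The forecaster reasoned that the carbon-oxygen bond to be cleaved is strong and that oxygen should bridge poorly in a neutral molecule. It expected the hydroxyl group on C7 to steady the partial positive charge arising there, but it thought that nothing in the molecule would make such a shift cheap. The forecaster concluded that the barrier should be high. The calculation gives a barrier in electronic energy at B3LYP-D3/TZVP in the gas phase (above the reactant as the data set optimised it on its own) that comes to 70.6 kcal/mol. On the barrier: the blind forecast of 52.0 kcal/mol for the barrier in electronic energy at B3LYP-D3/TZVP in the gas phase (above the reactant as the data set optimised it on its own) was 18.6 kcal/mol too low.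

What about the two sides against each other? The calculation gives a 21.0 kcal/mol reaction energy in electronic energy at B3LYP-D3/TZVP in the gas phase (between the molecules of the two sides, each as the data set optimised it on its own). For the way back it gives a reverse barrier of 49.7 kcal/mol in electronic energy at B3LYP-D3/TZVP in the gas phase (above the product as the data set optimised it on its own).

In short: a barrier of 70.6 kcal/mol in electronic energy at B3LYP-D3/TZVP in the gas phase (above the reactant as the data set optimised it on its own); a reaction energy of 21.0 kcal/mol in electronic energy at B3LYP-D3/TZVP in the gas phase (between the molecules of the two sides, each as the data set optimised it on its own).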